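I start with the step as drawn: `O=[N+]([O-])c1ccc([N:2]=[N+:9]=[N-:3])cc1.CC(=O)[C:5](C)=[CH2:6]>>CC(=O)[C@@:5]1(C)[N:2](c2ccc([N+](=O)[O-])cc2)[N:9]=[N:3][CH2:6]1`. What sits on the reacting atoms? N2 carries a benzene ring, and that ring has a nitro group on the opposite carbon. N9 is the middle nitrogen. N3 is the end nitrogen and carries nothing else. On the other partner, C5 bears a methyl group and an acetyl group. C6 is a plain methylene end. So the two carbons differ, and the drawing pairs each with its nitrogen. N2-C5 forms. N3-C6 forms. The product links N2, N9, N3, C6 and C5 in a ring. As drawn, from left to right, this step is a 1,3-dipolar cycloaddition of an azide to an alkene.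

Now I fix the geometry. The saddle point and the minima on both sides were optimised at B3LYP-D3(BJ)/def2-SVP in the gas phase. At the saddle point the reacting atoms form a ring of five atoms, and the carbonyl of the acetyl group is s-trans to the reacting C5-C6 double bond. Every other level is a single point on those geometries. Two questions are open. How high is the barrier at each level? How far does each number differ from the one at the geometry's own level?

The setting, unless another is named: electronic energy, B3LYP-D3(BJ)/def2-SVP, the gas phase, with a barrier measured from the separated molecules. I begin where the geometry was found. The calculation gives a 9.3 kcal/mol barrier in electronic energy above the separated molecules at B3LYP-D3(BJ)/def2-SVP in the gas phase. The step as a whole has a reaction energy that comes to -27.0 kcal/mol in electronic energy between the separate, relaxed molecules of the two sides at B3LYP-D3(BJ)/def2-SVP in the gas phase.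

Now I go one basis set after another. The next single point is at B3LYP-D3(BJ)/6-31G(d). I take its barrier: the saddle point sits at a 7.6 kcal/mol barrier in electronic energy above the separated molecules at B3LYP-D3(BJ)/6-31G(d)//B3LYP-D3(BJ)/def2-SVP in the gas phase. For the whole step I write down a reaction energy that comes to -28.5 kcal/mol in electronic energy between the separate, relaxed molecules of the two sides at B3LYP-D3(BJ)/6-31G(d)//B3LYP-D3(BJ)/def2-SVP in the gas phase. I settle the shift for this one: from B3LYP-D3(BJ)/def2-SVP to B3LYP-D3(BJ)/6-31G(d)//B3LYP-D3(BJ)/def2-SVP the barrier, counted from the separated molecules, falls by 1.7 kcal/mol; both barriers are in electronic energy in the gas phase.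

One basis set remains, at B3LYP-D3(BJ)/def2-TZVP. Here the saddle point sits at a 13.7 kcal/mol barrier in electronic energy above the separated molecules at B3LYP-D3(BJ)/def2-TZVP//B3LYP-D3(BJ)/def2-SVP in the gas phase. The whole step now has a reaction energy that comes to -20.1 kcal/mol in electronic energy between the separate, relaxed molecules of the two sides at B3LYP-D3(BJ)/def2-TZVP//B3LYP-D3(BJ)/def2-SVP in the gas phase. I close with the shift for this one: from B3LYP-D3(BJ)/def2-SVP to B3LYP-D3(BJ)/def2-TZVP//B3LYP-D3(BJ)/def2-SVP the barrier, counted from the separated molecules, rises by 4.4 kcal/mol; both barriers are in electronic energy in the gas phase. Outside that comparison, ωB97M-V/def2-TZVP, which benchmarks usually find more accurate, gives this step a barrier of 16.4 kcal/mol and a reaction energy of -29.9 kcal/mol on the same geometries.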